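The forecaster thought at once of a cyano group that would shift from carbon to oxygen. I write the reaction down before anything else: `C[C:8](=[O:7])[C@@H:4](C)[C:1]#N>>C/[C:8]([O:7][C:1]#N)=[CH:4]\C`. The reactant is `CC(=O)[C@@H](C)C#N`, the product is `C/C=C(\C)OC#N`, and the product side is one molecule.

I read the drawings myself. In the reactant C1 is the cyano carbon and it is bonded to C4. C4 is bonded to C8, the carbonyl carbon, and C8 carries O7. In the product C1 is bonded to O7. So C1-O7 forms. C4-C1 breaks. C4-C8 rises to a double bond. C8-O7 drops to a single bond. The reacting atoms are C1, C4, C8 and O7, so they make a ring of four atoms at the transition state. That much is plain reading.

Now the forecaster's reasoning, which I retell before I look at any number. The forecaster pictured the cyano carbon as a bridge between C4 and O7. It reasoned that a cyano carbon could take bonding from two partners at once. The forecaster judged a four-centred shift to be costly by its nature, so the barrier should be high. The forecaster assumed that the product would lie above the reactant. It reasoned that this should push the transition state toward the product side, so a late one was expected. For the lengths, the forecaster expected the breaking bond to be stretched beyond a normal single bond. It thought that the forming bond would still be clearly long. Those are the four commitments: a barrier, two lengths, a position.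

I turn to the calculation.

The saddle point and the energies at ωB97X-D3/def2-TZVP are those of the data set of Grambow, Pattanaik and Green: electronic energies with zero-point energy in the gas phase, each side as the set optimised it. The set checked that the motion of the imaginary mode fits the bonds that change and reports no path followed down from the saddle point. Bond orders (Wiberg, IAO basis) and IAO charges are ours, at B3LYP-D3(BJ)/def2-SVP on the set's geometries, as is any energy named at that level.

Geometry comes before energy. I take the breaking bond and set two pictures side by side. The calculation gives C4-C1 measuring 1.46 Å in the reactant, and then C4-C1 measuring 1.85 Å at the transition state. Next the forming bond. The calculation gives C1-O7 measuring 1.48 Å, and beside it C1-O7 measuring 1.28 Å in the product.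

Lengths are one measure. Bond orders are another, and I want them at the saddle point. The calculation gives C1-O7 with a bond order of 0.79 at the transition state and C4-C1 with a bond order of 0.49. The two bonds of the backbone belong to the same picture: the calculation gives C4-C8 with a bond order of 1.33 and C8-O7 with a bond order of 1.27. On how much of its change each of the two main bonds shows: C1-O7 stands at 67% of its change in bond order, and C4-C1 stands at 53% of its change in bond order. On the pair as one figure: on average the two forming and breaking bonds stand at 60% of their change in bond order.

What about the charges on the migrating carbon? The calculation gives 0.12 e on C1 in the reactant and 0.21 e on C1 at the transition state. For the oxygen it gives -0.38 e on O7 in the reactant and -0.27 e on O7 at the transition state.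

The saddle point itself has a single imaginary frequency of 879i cm-1.

Now the energies, one at a time. How high is the climb? The calculation gives a barrier above the reactant that comes to 84.2 kcal/mol. Where does the product stand? The calculation gives a reaction energy that comes to 28.0 kcal/mol. And the way back? The calculation gives a 56.2 kcal/mol reverse barrier above the product.

I have what I need. I go through the four commitments item by item.

On the forming bond: the blind forecast of 1.95 Å for C1-O7 at the transition state is 0.47 Å longer than the calculated value.

On the breaking bond: the forecast of 2.10 Å for C4-C1 is 0.25 Å longer than the calculated value.

On the position of the saddle point: the blind forecast that the transition state would be late holds: the saddle point is late.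

On the height of the climb: the blind forecast of 48.0 kcal/mol for the barrier lies 36.2 kcal/mol under the calculated value.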